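In the step `C=[C:1]1OC(C)(O)[CH:3]([OH:9])[O:6]1>>C=[C:1](OC(C)(O)[CH:3]=[O:6])[OH:9]`, the groups on the reacting atoms can be read straight off the drawing. C1 carries an exocyclic methylene group and two ring oxygens, one of them O6. C3 carries a hydrogen, the hydroxyl oxygen O9 and the same O6, and its remaining bond goes to a ring carbon that bears a methyl group and a hydroxyl group. By its class are meant the steps of two public data sets, computed anew, that share its pattern of bonds formed, broken and changed in order between the same elements.

What kind of molecule is the reactant? It is a five-membered ring with two oxygens in it and an exocyclic methylene group on one of its carbons.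

Where do the reacting atoms lie in that molecule? C1 and C3 are both ring atoms, and O6 is the ring atom between them. O9 stands outside the ring, on C3.

Which bonds change? O9 passes from C3 to C1, and O6 stays on C3 alone. C3-O9 breaks and C1-O9 forms. C1-O6 breaks, and this opens the ring. C3-O6 rises to a double bond. At the saddle point the reacting atoms C1, O9, C3 and O6 form a ring of four atoms.

What is new in the product? It is an open chain. C1 now bears the hydroxyl group O9 beside its methylene group, and C3 is an aldehyde carbon with O6 as its carbonyl oxygen.

What stays untouched? The methylene double bond, the unlabelled oxygen on C1, the methyl and hydroxyl groups on the neighbouring carbon, and the hydrogen on C3 stand on both sides of the arrow as drawn.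

Geometries from B3LYP-D3(BJ)/def2-SVP; on them electronic energies in the gas phase, barriers from the minimum at the reactant end of the path. 84.3 kcal/mol at M06-2X/def2-TZVP, 80.2 kcal/mol at ωB97M-V/def2-TZVP: this step's barrier moves by -4.1 kcal/mol between the two. In its class, 112 steps computed alike, the same change comes to -3.6 kcal/mol in the median and to between -5.0 kcal/mol and -2.8 kcal/mol in eight of ten: this step lies inside that span. Add the class's median to a barrier at M06-2X/def2-TZVP: in eight of ten or more of these steps the sum lay within 1.4 kcal/mol of the barrier at ωB97M-V/def2-TZVP; on a next step of the class allow for as much. On this step itself 84.3 kcal/mol with the median added gives 80.7 kcal/mol, 0.5 kcal/mol from the 80.2 kcal/mol at ωB97M-V/def2-TZVP: within that allowance; with nothing added the two barriers lie 4.1 kcal/mol apart; this step is one of the 112 steps counted.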